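Which bonds must be made and broken in `FC(F)(F)[C:7](=[CH:5]/[CH:8]=[CH2:11])/[CH:10]=[CH:6]\[CH3:3]>>FC(F)(F)[C:7](/[CH:5]=[CH:8]\[CH3:11])=[CH:10]/[CH:6]=[CH2:3]`, and what barrier does this step have? The bond to be made is H3-C11, and the bond to be broken is H3-C3. The step drawn here, read from left to right, is a [1,7]-sigmatropic hydrogen shift.

The reactant `C=C/C=C(\C=C/C)C(F)(F)F` is an open chain of seven carbons, read from its methyl end as C3, C6, C10, C7, C5, C8, C11. Its three double bonds are C6-C10, C7-C5 and C8-C11. C3 is a methyl carbon carrying H3 and two further hydrogens. C11, at the other end of the chain, is a methylene carbon with two hydrogens. C7 bears the trifluoromethyl group, the one group on the chain other than hydrogen, and C5, C6, C8 and C10 each bear one hydrogen. As drawn, C3 and C7 stand cis across C6-C10, and C8 and C10 stand cis across C7-C5.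

H3 leaves C3 and arrives at C11, and no carbon-carbon bond forms or breaks. C3-C6, C10-C7 and C5-C8 each rise to a double bond. C6-C10, C7-C5 and C8-C11 each drop to a single bond. In the product `C=C/C=C(\C=C/C)C(F)(F)F`, C11 is the new methyl carbon, bearing the former H3, and C3 is the new methylene end. C7 keeps the trifluoromethyl group and now stands in the double bond to C10. C5 and C6 stand cis across C10-C7, and C7 and C11 stand cis across C5-C8. Without the labels, the two structures are identical.

Both barriers are electronic energies in the gas phase, counted from the reactant at its lowest located minimum, on geometries from B3LYP-D3(BJ)/def2-SVP. -1.3 kcal/mol: by so much this step's barrier moves from B3LYP/def2-SVP, 22.4 kcal/mol, to B3LYP-D3(BJ)/def2-SVP, 21.1 kcal/mol. That move has a median of -2.3 kcal/mol in its class (151 steps computed alike) and runs from -5.0 kcal/mol to -0.9 kcal/mol in eight of ten: this step lies inside that span. For a next step of this class computed alike: add the class's median to the barrier at B3LYP/def2-SVP and allow for 2.7 kcal/mol: so near the sum came to the barrier at B3LYP-D3(BJ)/def2-SVP in eight of ten or more of these steps. For this step too the sum came within the allowance: 20.1 kcal/mol, 1.0 kcal/mol from its barrier at B3LYP-D3(BJ)/def2-SVP. This step's barrier is better taken from ωB97M-V/def2-TZVP, which on the same geometries gives 28.7 kcal/mol.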